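The groups at the reacting atoms can be read off the drawn reaction: `C[C:2]#[N+:4][C-:3](c1ccccc1Cl)[CH:5]=[CH2:1]>>C[C:2]1=[N:4][C:3](c2ccccc2Cl)=[CH:5][CH2:1]1`. The step drawn here, read from left to right, is a 1,5-electrocyclisation of a C-vinyl nitrile ylide. In the reactant, C2 carries a methyl group and is joined by a triple bond to N4, which bears a formal positive charge and no substituent beyond C2 and C3. C3 bears the formal negative charge and two substituents: a phenyl ring with chlorine on the ring carbon next to the point of attachment, and a vinyl unit made up of C5 and C1. C5 bears one hydrogen, and C1 is a methylene end with two. Apart from the phenyl ring, the reactant is an open chain, and the atoms C2, N4, C3, C5 and C1 stand along it in that sequence, with C2 and C1 at its two ends.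

The two ends join: the new bond C2-C1 forms. C2-N4, drawn triple in the reactant, is drawn double in the product. C5-C1 drops to a single bond, and C3-C5 rises to a double bond. C3-N4 is drawn single on both sides of the arrow. No bond to the methyl group, the phenyl ring or the chlorine is among those that change. The product holds a new five-membered ring containing one nitrogen, uncharged as drawn, with the methyl group still on C2 and the chlorine-bearing phenyl ring still on C3.

The geometries come from B3LYP-D3(BJ)/def2-SVP; the barriers, electronic energies in the gas phase, count from the reactant at its lowest located minimum. From M06-2X/def2-TZVP to ωB97M-V/def2-TZVP this step's barrier goes from 12.7 kcal/mol to 10.0 kcal/mol: by -2.7 kcal/mol. Of its class 39 steps are computed alike: for them that move has a median of -2.8 kcal/mol, and eight of ten lie between -3.2 kcal/mol and -2.6 kcal/mol: this step lies inside that span. What to allow for on a next step of this class computed alike: 0.4 kcal/mol around the barrier at M06-2X/def2-TZVP with the class's median added, as in eight of ten or more of these steps. For this step too the sum came within the allowance: 9.9 kcal/mol, 0.1 kcal/mol from its barrier at ωB97M-V/def2-TZVP; without the median added the miss is 2.7 kcal/mol; this step is itself among the 39 steps counted.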